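`C/[CH:7]=[CH:4]/[CH2:8][CH2:6]/[CH:2]=[CH:9]/c1cccnc1`

A methyl group sits on C7 and a pyridine ring on C9, and these two carbons are the ends of the reacting chain in `C/[CH:7]=[CH:4]/[CH2:8][CH2:6]/[CH:2]=[CH:9]/c1cccnc1`. Each of them carries one hydrogen as well and is double-bonded to its neighbour: C7 to C4, and C9 to C2. Both double bonds are drawn trans. C4 and C2 each carry one hydrogen and no other group. Between them lies a two-carbon bridge, C8 and C6, and each of these is a methylene carbon with no substituent. The pyridine ring is joined to C9 through a ring carbon, with one further ring carbon between that point and the nitrogen. The nitrogen stands outside the reacting atoms, which run along the chain as C7, C4, C8, C6, C2 and C9.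

In this one step, C7-C9 forms and C8-C6 breaks. In the same step, C4-C8 rises to a double bond, C6-C2 rises to a double bond, C7-C4 drops to a single bond and C2-C9 drops to a single bond. At the transition state the reacting atoms form a ring of six atoms, in a chair.

The product `C[C@@H:7]([CH:4]=[CH2:8])[C@@H:9](c1cccnc1)[CH:2]=[CH2:6]` is again an open-chain diene, now with a vinyl group at each end. The methyl group stays on C7 and the pyridine ring stays on C9, and these two carbons are now bonded directly to each other. C7 also carries one hydrogen and the vinyl group made of C4 and C8. C9 also carries one hydrogen and the vinyl group made of C2 and C6. The former bridge carbons, C8 and C6, are now the terminal carbons of the two vinyl groups. C7 and C9 are both stereocentres in the product, each drawn with a defined configuration.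

A card of this reaction's class is counted over 36 reactions that we have computed ourselves, each with a path that joins its two ends; each is, as drawn, a Cope rearrangement; all of them are computed here along the path that passes through a chair-shaped saddle point, and start from a 1,6-disubstituted 1,5-diene. At ωB97M-V/def2-TZVP//B3LYP-D3(BJ)/def2-SVP in the gas phase, all energies are electronic; a barrier counts from the minimum at the reactant end of the path. From 38.3 kcal/mol to 41.6 kcal/mol run the middle eight tenths of the card's barriers; the median of all is 39.5 kcal/mol. With each member left out in turn, the median of the others misses its barrier by 1.0 kcal/mol on the mean and comes within two kcal/mol for 86% of them. Left out in its turn, this reaction is given 39.5 kcal/mol. Computed for this reaction itself, the barrier is 39.2 kcal/mol. Among the card's barriers this one lies inside the span that holds eight of ten. The estimate missed by 0.3 kcal/mol, too high; that is smaller than the card's mean error of 1.0 kcal/mol. At the saddle point, for C7-C9 eight of ten of the card's reactions have 2.11 Å to 2.17 Å, the card estimates 2.15 Å, and the calculation gives 2.16 Å; for C8-C6 eight of ten of the card's reactions have 2.16 Å to 2.28 Å, the card estimates 2.23 Å, and the calculation gives 2.26 Å. Judged by how far the bond changes have come, the transition state is central.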